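`Cc1ccc(/[N:1]=[CH:5]/[CH:6]=[CH:2]\[CH3:4])cc1`

The nitrogen N1 bears an aryl ring with a methyl group para to it and is double-bonded to C5. C5 is joined to C6, which is double-bonded to C2, and C2 carries the methyl carbon C4, one of whose hydrogens is H4. Five heavy atoms, N1, C5, C6, C2 and C4, thus make an open chain with nitrogen at one end and a methyl group at the other. The reaction as drawn is `Cc1ccc(/[N:1]=[CH:5]/[CH:6]=[CH:2]\[CH3:4])cc1>>Cc1ccc([NH:1]/[CH:5]=[CH:6]\[CH:2]=[CH2:4])cc1`. As drawn, from left to right, this step is a [1,5] sigmatropic shift of hydrogen from a methyl group, cis to the imine carbon and facing the lone pair of nitrogen, to the nitrogen of a 1-azadiene, giving a dienamine. H4-N1 forms and H4-C4 breaks. In the drawn structures C5-N1 drops to a single bond, C6-C5 rises to a double bond, C2-C6 drops to a single bond and C4-C2 rises to a double bond. The aryl ring on N1 stays as drawn on both sides.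

From these structures one would expect a single cyclic transition state with H4 roughly midway between C4 and N1. The forecaster reasoned that no intermediate would form, so the path should run in a single stage. The forecaster argued that neither bond would have a reason to move markedly ahead of the other, so the two should change together along the path. The forecaster judged that neither end of the reaction would be strongly favoured, so the transition state should sit centrally between the two minima. The forecaster thought that H4 would have to stretch well away from C4 and that the chain would have to twist into a cyclic arrangement. The lone pair of N1 should make it easier for H4 to arrive, but the stretching and twisting should still have to be paid for in the barrier.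

Here the level is B3LYP-D3(BJ)/def2-SVP in the gas phase, energies are told in electronic energy and a barrier is measured from the minimum at the reactant end of the path, save where something else is named. By bond order is meant the Wiberg bond order in the IAO basis, by charge the IAO charge. For H4 between C4 and N1, once 26% of the stretch of the path in which the bonds change lies behind, the electronic energy at B3LYP-D3(BJ)/def2-SVP in the gas phase has come to 17.3 kcal/mol above the minimum at the reactant end of the path; H4-N1 measures 1.62 Å (bond order 0.16), H4-C4 measures 1.15 Å (0.75).

Where does the transition state lie? The transition state lies at 44% of the stretch of the path in which the bonds change. As to its position, the blind forecast that the transition state would be central holds: early or late is judged here by the bond orders: on average the two forming and breaking bonds have come 50% of their way at the transition state (early under 40%, late over 60%), which makes it central; the place on the way, in per cent of the stretch, is a second measure. Do the two bonds change together or one after the other? H4-C4 is half changed at 42% of the stretch of the path in which the bonds change, and H4-N1 is half changed at 44% of that stretch. H4-C4 and H4-N1 are about equally far along at the transition state. The blind forecast that the two bonds would change together along the path is left without a verdict here. The forecast that the path would run in one stage holds: along the path the bonds change in one stage.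

For the height of the transition state, the calculation gives a 29.0 kcal/mol barrier at ωB97M-V/def2-TZVP//B3LYP-D3(BJ)/def2-SVP in the gas phase, in electronic energy, above the minimum at the reactant end of the path. Beside it stands a 25.2 kcal/mol barrier at B3LYP-D3(BJ)/def2-SVP in the gas phase, in electronic energy, above the minimum at the reactant end of the path. The blind forecast of 31.0 kcal/mol for the barrier in electronic energy above the minimum at the reactant end of the path at B3LYP-D3(BJ)/def2-SVP in the gas phase came out 5.8 kcal/mol too high.

Then, for H4-N1 and H4-C4, once 74% of the stretch of the path in which the bonds change lies behind, the electronic energy at B3LYP-D3(BJ)/def2-SVP in the gas phase has come to 11.8 kcal/mol above the minimum at the reactant end of the path; H4-N1 measures 1.03 Å (bond order 0.79), H4-C4 measures 1.78 Å (0.09). The path goes on beyond the point at 74% of that stretch: the energy there is still 11.5 kcal/mol above the minimum at the product end of the path. Overall the step carries a 0.3 kcal/mol reaction energy at B3LYP-D3(BJ)/def2-SVP in the gas phase, in electronic energy, between the minima at the two ends of the path.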